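`C[C:4](=[O:5])[C@@H:8](c1ccco1)[SiH:2](C)C`

You have to make Si2-O5 and break Si2-C8, and you can read both off the reaction as drawn: `C[C:4](=[O:5])[C@@H:8](c1ccco1)[SiH:2](C)C>>C/[C:4]([O:5][SiH:2](C)C)=[CH:8]\c1ccco1`. The step drawn here, read from left to right, is a 1,3-shift of a silyl group from carbon to oxygen.

What is the molecule on the left? It is a ketone: C4 carries a methyl group, a double bond to O5 and a single bond to C8. What sits on C8? Besides C4 you find three partners: one hydrogen, a furan ring joined through the ring carbon next to the ring oxygen, and Si2. That furan is a five-membered ring with one oxygen and four carbons. C8 has four different groups around it and is a stereocentre as drawn. And Si2? It carries one hydrogen and two methyl groups.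

What do you see on the right? This molecule is a silyl enol ether. O5 now stands between C4 and Si2. C4-O5 drops to a single bond, and C8-C4 rises to a double bond. How many partners does C8 have on this side? It has three, and the stereocentre of the left side is gone.

Each reaction energy is taken between the reactant and the product, each at its lowest located minimum; the comparison is of electronic energies in the gas phase; one set of geometries, optimised at B3LYP-D3(BJ)/def2-SVP, serves both levels. The reaction energy of this step is -11.2 kcal/mol at B3LYP-D3(BJ)/def2-SVP, -13.8 kcal/mol at B3LYP-D3(BJ)/def2-TZVP: a shift of -2.6 kcal/mol. Among the 203 steps counted for this class, the median shift is -2.5 kcal/mol, with eight of ten between -3.3 kcal/mol and -1.8 kcal/mol; among those counted, this step lies inside that span. On a further step of the class, its reaction energy at B3LYP-D3(BJ)/def2-SVP less 2.5 kcal/mol stands for the one at B3LYP-D3(BJ)/def2-TZVP, with a margin of 0.8 kcal/mol, that span's farthest reach from its median; such a margin covers the move from one level to the other and says nothing of the error left at the second. Worked on this step, -11.2 kcal/mol less 2.5 kcal/mol makes -13.7 kcal/mol, against -13.8 kcal/mol at B3LYP-D3(BJ)/def2-TZVP, a gap of 0.1 kcal/mol, inside the margin.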